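Read the drawing first: `c1(OC)ccc(CNC(N(C[CH:5]=[CH2:2])c2[c:4]c(-c3nnn[nH]3)ccn2)=O)cc1>>N1(C(=O)NCc2ccc(OC)cc2)c2nccc(-c3nnn[nH]3)[c:4]2[CH2:2][CH:5]C1`. C4 is a pyridine ring carbon with an open valence, and it sits between the ring carbon bearing the urea nitrogen and the ring carbon bearing the tetrazole ring. That urea nitrogen also carries the allyl group, with C5 as the inner alkene carbon and C2 as the terminal methylene. The other urea nitrogen carries a methoxybenzyl group. What happens here is an attack of an aryl radical on an allyl group that makes a six-membered ring. C2-C4 forms, and C2-C5 drops to a single bond, which puts the open valence on C5 in the product.

From the structures alone, an aryl radical should add to a terminal alkene with a small intrinsic barrier. The forecaster reasoned that the ring nitrogen and the tetrazole would make the radical more electrophilic and keep that barrier small. The short tether should add a cost because it must bend the alkene toward the radical orbital. The allyl group would also have to rotate out of a relaxed arrangement, and it might lose some contact in the gas phase. The forecaster expected a strongly exothermic closure with a long forming bond at the transition state. The forecaster concluded that the barrier would sit above the intermolecular value.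

Now the bonds at the saddle point. The forming bond comes out as C2-C4 at 2.28 Å at the saddle point, against C2-C4 at 1.51 Å at the product end. The blind forecast of 2.30 Å for C2-C4 at the saddle point turned out 0.02 Å too long. For the alkene bond the calculation shows C2-C5 measuring 1.33 Å at the start of the path, then C2-C5 at 1.35 Å at the saddle and C2-C5 at 1.48 Å at the path's product end.

That leaves the energy. The scale is gas-phase electronic energy, from the minimum at the start of the path. The source of geometries and energies is OrbMol v2 (a neural network potential). The closure faces a barrier of 7.7 kcal/mol. The blind forecast of 8.0 kcal/mol for the barrier was 0.3 kcal/mol too high. On the product side stands a -33.4 kcal/mol reaction energy from one end of the path to the other. The path was followed from a single initial conformer. The potential aims to copy ωB97M-V/def2-TZVPD.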